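The reactant end of the path holds the two molecules on the left of this scheme: `C/[N:9]=[N+:8](\C)[N-:1]C(=O)CC#N.FC(F)[C:3]#[CH:6]>>C[N:9]1[N:8](C)[N:1](C(=O)CC#N)[C:3](C(F)F)=[CH:6]1`. The step drawn here, read from left to right, is a 1,3-dipolar cycloaddition of an azimine to an alkyne.

The azimine, `C/[N:9]=[N+:8](\C)[N-:1]C(=O)CC#N`, is an open chain of three nitrogen atoms. N9 carries a methyl group and is drawn with a double bond to N8. N8 carries the second methyl group and the formal positive charge. N1 carries the formal negative charge and an acyl group: a carbonyl carbon joined to a methylene carbon, which in turn bears a cyano group. The alkyne, `[CH:6]#[C:3]C(F)F`, has a terminal triple bond. This bond joins C3, which bears the difluoromethyl group, to C6, which bears the hydrogen atom. The labels pair the two ends of the nitrogen chain with the two alkyne carbons: N9 with C6, and N1 with C3. The molecule on the right, `C[N:9]1[CH:6]=[C:3](C(F)F)[N:1](C(=O)CC#N)[N:8]1C`, has a ring of five atoms as drawn, made up of N9, N8, N1, C3 and C6, and carries no formal charges. The acyl group stays on N1 and the difluoromethyl group stays on C3, so these two substituents end up on neighbouring ring atoms. Read off the drawings, two bonds form, N9-C6 and N1-C3. N9-N8 drops to a single bond, and the triple bond C6-C3 becomes a double bond in the ring.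

The drawings leave open what happens between these two ends. The two new bonds are followed here by length and by bond order; by bond order is meant the Wiberg bond order in the IAO basis, by charge the IAO charge. Where along the path does the transition state lie, and how high does it stand? Do N9-C6 and N1-C3 change together or one after the other? In how many stages does the path run?

What follows is electronic energy at B3LYP-D3(BJ)/def2-SVP in the gas phase wherever nothing else is named, with each barrier counted from the complex of the two partners. The atoms to look at are the two pairs that the labels join, N9 with C6 and N1 with C3. At 26% of the stretch of the path in which the bonds change the electronic energy at B3LYP-D3(BJ)/def2-SVP in the gas phase is 10.6 kcal/mol above the complex of the two partners, with N9-C6 at 2.26 Å (bond order 0.20), N1-C3 at 2.38 Å (0.14).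

Next to look at is the top of the climb, the saddle point between the two ends. The transition state lies at 41% of the stretch of the path in which the bonds change. The calculation gives a 12.5 kcal/mol barrier in electronic energy above the complex of the two partners at B3LYP-D3(BJ)/def2-SVP in the gas phase, beside a 15.6 kcal/mol barrier in electronic energy above the complex of the two partners at ωB97M-V/def2-TZVP//B3LYP-D3(BJ)/def2-SVP in the gas phase. Judged by how far the bond changes have come, the transition state is early. And the two bonds that form? N9-C6 and N1-C3 are about equally far along at the transition state. The path runs in one stage.

Beyond the saddle point, the same two pairs of atoms remain the place to look. At 50% of the stretch of the path in which the bonds change the electronic energy at B3LYP-D3(BJ)/def2-SVP in the gas phase is 11.5 kcal/mol above the complex of the two partners, with N9-C6 at 1.97 Å (bond order 0.51), N1-C3 at 2.11 Å (0.38). At 50% of that stretch the path is not yet at its end: the energy there lies 64.6 kcal/mol above the minimum at the product end of the path. The step carries a reaction energy of -53.1 kcal/mol in electronic energy between the minima at the two ends of the path at B3LYP-D3(BJ)/def2-SVP in the gas phase.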